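What sits on the reacting atoms? In `C[C:7]([O:4][CH2:2][CH:8]=[CH2:1])=[CH2:9]` the chain C9, C7, O4, C2, C8, C1 runs from one methylene end to the other. C7 bears a methyl group and the ether oxygen O4. C1, C2 and C9 carry only hydrogen.

Which bonds must change to reach `C[C:7](=[O:4])[CH2:9][CH2:1][CH:8]=[CH2:2]`? C9-C1 forms and O4-C2 breaks. C7-O4 rises to a double bond, and so does C2-C8. C9-C7 drops to a single bond, and so does C8-C1. The six atoms close a ring at the transition state, and the shape treated here is the boat.

How high would one expect the climb to be? The forecaster reasoned that the methyl group on C7 would hardly alter the barrier of the unsubstituted system. It reasoned that a boat should lie above the corresponding chair, since the central atoms of the two fragments would face one another. The forecaster expected the barrier to be the chair value plus that penalty.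

What should the step release? The forecaster argued that a carbonyl pi bond would outweigh the carbon-carbon pi bond of the enol ether, so it expected a clearly negative reaction energy.

An energy needs its convention: energies are given in electronic energy at ωB97M-V/def2-TZVP//B3LYP-D3(BJ)/def2-SVP in the gas phase, unless something else is named, and a barrier is counted from the reactant at its lowest located minimum. For the saddle point the calculation gives a barrier of 36.4 kcal/mol in electronic energy above the reactant at its lowest located minimum at ωB97M-V/def2-TZVP//B3LYP-D3(BJ)/def2-SVP in the gas phase. On the height, the blind forecast of 34.0 kcal/mol for the barrier in electronic energy above the reactant at its lowest located minimum at ωB97M-V/def2-TZVP//B3LYP-D3(BJ)/def2-SVP in the gas phase came out 2.4 kcal/mol too low. On the balance of the two sides, the blind forecast of -20.0 kcal/mol for the reaction energy in electronic energy between the separate, relaxed molecules of the two sides at ωB97M-V/def2-TZVP//B3LYP-D3(BJ)/def2-SVP in the gas phase came out 0.1 kcal/mol too low, which counts as a hit.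

From where else can one count? The calculation also gives a barrier of 35.4 kcal/mol in electronic energy above the minimum at the reactant end of the path at ωB97M-V/def2-TZVP//B3LYP-D3(BJ)/def2-SVP in the gas phase.

What do other levels give? According to the calculation, on this one geometry the barrier in electronic energy above the reactant at its lowest located minimum in the gas phase comes to 31.0 kcal/mol at B3LYP-D3(BJ)/def2-SVP, 37.6 kcal/mol at M06-2X/def2-TZVP, 32.6 kcal/mol at PBE0-D3(BJ)/def2-TZVP, 36.2 kcal/mol at ωB97X-D/def2-TZVP and 36.4 kcal/mol at ωB97M-V/def2-TZVP. Against the geometry's own level, going from B3LYP-D3(BJ)/def2-SVP to M06-2X/def2-TZVP//B3LYP-D3(BJ)/def2-SVP, in electronic energy in the gas phase, raises the barrier by 6.6 kcal/mol. Likewise, going from B3LYP-D3(BJ)/def2-SVP to ωB97X-D/def2-TZVP//B3LYP-D3(BJ)/def2-SVP, in electronic energy in the gas phase, raises the barrier by 5.3 kcal/mol. Finally, going from B3LYP-D3(BJ)/def2-SVP to PBE0-D3(BJ)/def2-TZVP//B3LYP-D3(BJ)/def2-SVP, in electronic energy in the gas phase, raises the barrier by 1.6 kcal/mol.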